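I look at the drawing first: `CC(=O)N(C)[C:2]1=[C:4](C)[CH2:7]S[CH2:9]1>>CC(=O)N(C)[c:2]1[c:4](C)[cH:7]s[cH:9]1.[H][H]`. C2 carries the amide nitrogen, and that nitrogen holds a methyl group and an acetyl group. C4 carries a methyl group. C2 and C4 share the drawn double bond. C7 sits next to C4, C9 sits next to C2, and sulfur links C7 to C9. The ring as drawn has five atoms. H7 stands on C7. H9 stands on C9. I commit to the bond count now: H7-C7 breaks, C9-H9 breaks, H7-H9 forms. Two bonds break and one forms.

As drawn, from left to right, this step is a loss of dihydrogen from a five-membered ring (a 1,4-elimination across the ring).

The saddle point and the minima on both sides were optimised at B3LYP-D3(BJ)/def2-SVP. I call that the geometry's own level. Every other level I use is a single point on those structures. What does each of those levels do to the barrier? How high is the barrier at each one? And what is the reaction energy at each one?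

Before any number, I fix my terms: the setting, unless another is named: electronic energy, B3LYP-D3(BJ)/def2-SVP, the gas phase, with a barrier measured from the reactant at its lowest located minimum.

I take the shifts first, and I begin with the dispersion term. At B3LYP-D3(BJ)/def2-SVP, in electronic energy, the D3(BJ) dispersion term lowers the barrier, counted from the reactant at its lowest located minimum, by 1.8 kcal/mol. Next I keep the functional and swap the basis set. In electronic energy in the gas phase, the change from B3LYP-D3(BJ)/def2-SVP to B3LYP-D3(BJ)/6-31G(d)//B3LYP-D3(BJ)/def2-SVP raises the barrier, counted from the reactant at its lowest located minimum, by 4.3 kcal/mol. I swap the basis set once again. In electronic energy in the gas phase, the change from B3LYP-D3(BJ)/def2-SVP to B3LYP-D3(BJ)/def2-TZVP//B3LYP-D3(BJ)/def2-SVP moves the barrier, counted from the reactant at its lowest located minimum, by 0.6 kcal/mol: the two values count as about the same. Now I move to another functional. In electronic energy in the gas phase, the change from B3LYP-D3(BJ)/def2-SVP to ωB97M-V/def2-TZVP//B3LYP-D3(BJ)/def2-SVP raises the barrier, counted from the reactant at its lowest located minimum, by 3.3 kcal/mol. One more functional, with its own basis set. In electronic energy in the gas phase, the change from B3LYP-D3(BJ)/def2-SVP to ωB97X-D/6-311+G(d,p)//B3LYP-D3(BJ)/def2-SVP raises the barrier, counted from the reactant at its lowest located minimum, by 6.8 kcal/mol.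

Now the barriers themselves, in that same order of levels: level after level on the same structures (the saddle point and the minima on both sides, from B3LYP-D3(BJ)/def2-SVP), the barrier in electronic energy above the reactant at its lowest located minimum in the gas phase reads 62.4 kcal/mol at B3LYP-D3(BJ)/def2-SVP, 64.2 kcal/mol at B3LYP/def2-SVP, 66.7 kcal/mol at B3LYP-D3(BJ)/6-31G(d), 63.0 kcal/mol at B3LYP-D3(BJ)/def2-TZVP, 65.7 kcal/mol at ωB97M-V/def2-TZVP and 69.2 kcal/mol at ωB97X-D/6-311+G(d,p).

The reaction energies come next, and I keep the order. I begin at the geometry's own level, with a 17.1 kcal/mol reaction energy at B3LYP-D3(BJ)/def2-SVP in the gas phase, in electronic energy, between the separate, relaxed molecules of the two sides. Beside it I set a 15.3 kcal/mol reaction energy at B3LYP/def2-SVP//B3LYP-D3(BJ)/def2-SVP in the gas phase, in electronic energy, between the separate, relaxed molecules of the two sides. The first swap of basis set brings a 19.5 kcal/mol reaction energy at B3LYP-D3(BJ)/6-31G(d)//B3LYP-D3(BJ)/def2-SVP in the gas phase, in electronic energy, between the separate, relaxed molecules of the two sides. The second swap brings a 14.6 kcal/mol reaction energy at B3LYP-D3(BJ)/def2-TZVP//B3LYP-D3(BJ)/def2-SVP in the gas phase, in electronic energy, between the separate, relaxed molecules of the two sides. With the next functional I get a 17.6 kcal/mol reaction energy at ωB97M-V/def2-TZVP//B3LYP-D3(BJ)/def2-SVP in the gas phase, in electronic energy, between the separate, relaxed molecules of the two sides. My last entry is a 20.9 kcal/mol reaction energy at ωB97X-D/6-311+G(d,p)//B3LYP-D3(BJ)/def2-SVP in the gas phase, in electronic energy, between the separate, relaxed molecules of the two sides.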